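Do both new bonds of this ring close in a single stage, and at what cost?

The step is drawn as `C1CC1[N+:9](=[CH2:6])[O-:4].FC[C:2]#[CH:8]>>FC[C:2]1=[CH:8][CH2:6][N:9](C2CC2)[O:4]1`. The step drawn here, read from left to right, is a 1,3-dipolar cycloaddition of a nitrone to an alkyne. Partner A is `[CH2:6]=[N+:9]([O-:4])C1CC1`, which bears O4, C6 and N9, and partner B is `[CH:8]#[C:2]CF`, which bears C2 and C8.

In partner A, N9 carries a cyclopropyl ring, a double bond to the methylene carbon C6 and a single bond to O4. N9 bears the positive formal charge and O4 the negative one. In partner B, C2 carries the fluoromethyl group, and C8 is the terminal carbon with its hydrogen. Two bonds form: C6-C8 and O4-C2. The double bond C6-N9 drops to a single bond, and the triple bond C8-C2 drops to a double bond. The product is a five-membered ring of C2, C8, C6, N9 and O4, and in it N9 and O4 carry no formal charge.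

Does the path pause at any intermediate between these two structures? The path has a single stage.

Where do the two new bonds stand at the saddle point? The optimised structure has C6-C8 at 2.10 Å and O4-C2 at 2.21 Å at the transition state. The finished ring has C6-C8 at 1.51 Å at the product end of the path and O4-C2 at 1.37 Å.

How far has each bond come? Here, by bond order is meant the Wiberg bond order in the IAO basis, by charge the IAO charge, at B3LYP-D3(BJ)/def2-SVP. C6-C8 has covered 38% of the way to its product bond order at the transition state, and O4-C2 has covered 25% of the way to its product bond order. Along the path O4-C2 lags behind C6-C8. The two forming bonds have made 32% of their change in bond order on average at the transition state, and this is an early transition state.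

And the bonds present from the start? The saddle point has a C6-N9 bond order of 1.37 at the transition state and a C8-C2 bond order of 2.48. The N9-O4 bond, drawn single on both sides, shows an N9-O4 bond order of 1.24.

Which motion carries the system across? The structure has a single imaginary frequency of 404i cm-1, and C6-C8 makes up 74% of the stretching of the two forming bonds in the imaginary mode.

Which partner gives electrons? Partner A has given up 0.04 e of charge at the transition state, and partner B has taken up 0.04 e of charge at the transition state.

What does the crossing cost? From here on, energies are given in electronic energy at ωB97M-V/def2-TZVP//B3LYP-D3(BJ)/def2-SVP in the gas phase and a barrier is counted from the complex of the two partners, unless something else is named. The calculation gives a 16.1 kcal/mol barrier at ωB97M-V/def2-TZVP//B3LYP-D3(BJ)/def2-SVP in the gas phase, in electronic energy, above the complex of the two partners.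

What does it cost to bend each partner into shape, and what does their interaction return? The 12.3 kcal/mol of electronic energy to distort partner A, the 9.2 kcal/mol of electronic energy to distort partner B and the electronic interaction energy of -16.1 kcal/mol between them add up to the barrier of 5.4 kcal/mol in electronic energy above the separated molecules at B3LYP-D3(BJ)/def2-SVP in the gas phase.

Where does the step end? The path closes with a -44.2 kcal/mol reaction energy at ωB97M-V/def2-TZVP//B3LYP-D3(BJ)/def2-SVP in the gas phase, in electronic energy, between the minima at the two ends of the path.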